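How high is the barrier for this step, you ask? We will get to that figure, but the drawing comes first, as it tells us what to look for. `[CuH:3]<-1<-2(<-[P](CC[P]1(C(C)C)C(C)C)(C(C)C)C(C)C)<-[CH:2](=[CH2:1]2)Cn1c(n2cnc(CC)c2cn1)=S>>[Cu:3]<-1(<-[P](C(C)C)(CC[P]1(C(C)C)C(C)C)C(C)C)[CH2:1][CH2:2]Cn1c(=S)n2c(cn1)c(CC)nc2`

The change drawn is an insertion of an alkene into a copper-hydrogen bond that leaves copper on the end carbon. Look at the left side of the drawing and read what sits on the metal. Cu3 carries H3, and it holds the alkene C1-C2 side-on. The ligands on Cu3 at the start include bis(diisopropylphosphino)ethane. Both phosphorus atoms of that ligand lend electrons to Cu3, and they stay on the metal on both sides of the drawing, closing a ring with it. C1 is a terminal carbon with its own hydrogens. C2 carries one hydrogen and a methylene group, and that group leads to a pair of fused nitrogen rings bearing a thione and an ethyl group. That ring system appears on both sides of the drawing with the same bonds.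

Now for the atoms that move. As the drawing has it, C2-H3 forms while Cu3-H3 and Cu3-C2 break. On the right side, C2 holds the former H3, and C1 is bonded to Cu3 as a copper alkyl.

The source of the energies and structures is OrbMol v2, a neural network potential; it was trained to reproduce ωB97M-V/def2-TZVPD, and a small network, taught at that level on copper hydride insertions that leave copper on the inner carbon and on like steps at other metals, but on none that leave copper on the end carbon, corrected both geometries and energies.

The drawing still leaves some questions open. Which way round does the alkene add? The direction of addition was set by the drawing and not found by the calculation, and the direction that puts Cu3 on C2 is not covered here. Does another part of the molecule compete? No other reactive group of the molecule was tested. What spin state applies? All three points were calculated with paired spins, as a singlet.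

Now take the shape at each point, starting with the hydrogen on the metal. In the reactant form Cu3-H3 is 1.59 Å, at the transition state 1.61 Å. Cu3-C2 moves from 2.11 Å in the reactant form to 2.08 Å in the transition state. In the reactant form C2-C1 is 1.37 Å, at the saddle point 1.42 Å. C2-H3 comes to 1.67 Å in the transition structure. No bond lengths are quoted for the end, as too few were checked.

With the shape in hand, we can return to your question.

Gas-phase electronic energy is meant, counted from the starting minimum.

The step has to cross an activation barrier of 6.9 kcal/mol.

The path was followed from one starting conformer.

Seen from the product form, the path faces a return barrier of 22.3 kcal/mol. The end lies 15.4 kcal/mol below the start. One last point belongs beside these energies. The electronic energies contain no zero-point energy, while a hydrogen moves in this step.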